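`CC(C)/[CH:9]=[S+:4]/[O-:6].Fc1ccccc1[C:2]#[CH:3]`

Five atoms, C9, S4, O6, C2 and C3, make up the ring in which the bonds change at the saddle point of this step, and they carry these labels in the reaction as drawn: `CC(C)/[CH:9]=[S+:4]/[O-:6].Fc1ccccc1[C:2]#[CH:3]>>CC(C)[C@H:9]1[S:4][O:6][C:2](c2ccccc2F)=[CH:3]1`.

As drawn, from left to right, this step is a 1,3-dipolar cycloaddition of a sulfine (a thiocarbonyl oxide) to an alkyne.

The sulfine is `CC(C)/[CH:9]=[S+:4]/[O-:6]`. Its carbon, C9, carries one hydrogen and an isopropyl group, and it is joined to S4 by a double bond. The carbon of the isopropyl group attached to C9 carries two methyl groups and one hydrogen. S4 carries O6, and the drawing puts a formal plus charge on S4 and a formal minus charge on O6. C9, S4 and O6 form a chain of three atoms, with C9 and O6 as its two ends.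

The alkyne is `[CH:3]#[C:2]c1ccccc1F`. Its triple bond joins C2 and C3. C3 is the open end of the alkyne and carries a single hydrogen. C2 carries a benzene ring, and that ring has a fluorine on the carbon next to the one attached to C2. The fluorine stands outside the reacting atoms, one ring position away from the carbon attached to C2.

Two bonds form. C9-C3 joins the sulfine carbon with its isopropyl group to the alkyne carbon with its hydrogen. O6-C2 joins the oxygen to the alkyne carbon that holds the fluorophenyl ring. C9-S4 drops to a single bond, and C3-C2 drops from a triple bond to a double bond.

The product is `CC(C)[C@@H:9]1[CH:3]=[C:2](c2ccccc2F)[O:6][S:4]1`. It holds a five-membered ring, and a walk round that ring meets C9, S4, O6, C2 and C3, with C3 joined back to C9. The formal charges of the sulfine are gone from the drawing. C9 now carries four different groups: its hydrogen, the isopropyl group, S4 and C3, and the product is drawn with one configuration there. C2 keeps the fluorophenyl ring and now also carries O6. C3 keeps its hydrogen and stands between C2 and C9.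

Counted from the complex of the two partners, the energies are electronic, at B3LYP-D3(BJ)/def2-SVP in the gas phase; how far a bond has come is measured by the share made of its change in Wiberg bond order from end to end of the path. 18.7 kcal/mol is the barrier, -54.9 kcal/mol the reaction energy. At the saddle point C9-C3 measures 2.05 Å (bond order 0.43) and O6-C2 measures 2.56 Å (bond order 0.17). 29%: so far, on the mean, the two forming bonds have come at the saddle point; over 405 steps of the class, computed alike, the median is 30%, and the middle eight tenths run from 28% to 31%: this step lies at the lower edge of that span, within a point of its end. Up to a reaction energy of -57.5 kcal/mol, their median, these steps make up the more downhill half, with saddle points at a median of 29%; the other half at 30%: within a point of each other: in this class the two halves do not part; this step is of the less downhill half. Over 87 classes computed alike the classes' saddle points lie at a median of 27% in the most downhill third of the classes, by their median reaction energies (-107.9 kcal/mol to -31.5 kcal/mol), of 39% in the middle third and of 51% in the third at the uphill end (-9.5 kcal/mol to +39.7 kcal/mol); this step's class, at -57.5 kcal/mol, stands in the first third; for related steps textbooks know this direction, the more downhill the earlier the saddle point, as the Hammond postulate. In this step's class the bonds have come within 2 points of the class's median in eight of ten or more of the steps: so much to allow for on a next step of the class. A basis as small as def2-SVP describes oxidised sulfur poorly. On the same geometries the more reliable ωB97M-V/def2-TZVP gives this step a barrier of 26.8 kcal/mol and a reaction energy of -45.9 kcal/mol. At ωB97M-V/def2-TZVP the median reaction energy for this step's class would be about -50 kcal/mol in place of -57.5 kcal/mol.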